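In `CC(C)(C)[C:2]#[N+:4][CH2-:9]`, C2 bears a tert-butyl group and is bonded to N4, and N4 is bonded in turn to the methylene end C9. In `C1CC1[C:8]#[CH:6]`, C8 bears a cyclopropyl group, while the terminal carbon C6 carries hydrogen alone. The chain of C2, N4 and C9 offers two ends, C2 and C9, and the triple bond offers two carbons, C6 and C8. Two pairings are possible. On the substituted carbon at unsubstituted carbon path, `CC(C)(C)[C:2]#[N+:4][CH2-:9].C1CC1[C:8]#[CH:6]>>CC(C)(C)[C:2]1=[N:4][CH2:9][C:8](C2CC2)=[CH:6]1`, C2-C6 forms and C9-C8 forms. On the substituted carbon at substituted carbon path, `CC(C)(C)[C:2]#[N+:4][CH2-:9].C1CC1[C:8]#[CH:6]>>CC(C)(C)[C:2]1=[N:4][CH2:9][CH:6]=[C:8]1C1CC1`, C2-C8 forms and C9-C6 forms. Both products are rings of five atoms, and they differ in the place of the cyclopropyl group. In `CC(C)(C)C1=NCC(C2CC2)=C1` the ring carbon that bears it is bonded to the methylene carbon, whereas in `CC(C)(C)C1=NCC=C1C1CC1` that carbon is bonded to the ring carbon with the tert-butyl group. In both products the former triple bonds, C6-C8 and C2-N4, stand as ring double bonds.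

From the structures the forecaster expected the methylene end C9 to be the nucleophilic terminus and C2 to be the electrophilic one, which is probably mistaken, as a simple nitrile ylide is usually more nucleophilic at its nitrile carbon, here C2. The forecaster reasoned that the alkyne would be only weakly polarized. It thought that C6 should be the more accessible and more electron-accepting carbon, though the latter is probably mistaken, as the cyclopropyl group makes C6 the more electron-rich end of the alkyne. The cyclopropyl group on C8 was expected to act as a mild donor. On these premises the forecaster judged that the natural match would be C9 with C6 and C2 with C8. The forecaster argued that the opposite pairing would be mismatched at both ends. The forecaster expected that the substituted carbon at substituted carbon path would have the lower barrier.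

Here the level is ωB97M-V/def2-TZVP//B3LYP-D3(BJ)/def2-SVP in the gas phase, energies are told in electronic energy and a barrier is measured from the separated molecules, save where something else is named. On the two barriers, the blind forecast that the substituted carbon at substituted carbon path would have the lower barrier does not hold: the barrier in electronic energy above the separated molecules at ωB97M-V/def2-TZVP//B3LYP-D3(BJ)/def2-SVP in the gas phase on the substituted carbon at unsubstituted carbon path, 9.0 kcal/mol, and that on the substituted carbon at substituted carbon path, 8.2 kcal/mol, are about the same.

The new bonds at each saddle point come next, and for them the bond orders are of Wiberg's kind, in the IAO basis, at B3LYP-D3(BJ)/def2-SVP. Along the path that joins C2 to C6, C2-C6 at the transition state of the substituted carbon at unsubstituted carbon path, 2.44 Å, is shorter than C9-C8, 2.53 Å. In terms of bond order, C2-C6 has covered 19% of the way to its product bond order at the transition state of the substituted carbon at unsubstituted carbon path, and C9-C8 has covered 19% of the way to its product bond order. C2-C6 and C9-C8 are about equally far along at the transition state of the substituted carbon at unsubstituted carbon path. Along the path that joins C2 to C8, C9-C6 at the transition state of the substituted carbon at substituted carbon path, 2.43 Å, is shorter than C2-C8, 2.50 Å. In terms of bond order, C9-C6 has covered 21% of the way to its product bond order at the transition state of the substituted carbon at substituted carbon path, and C2-C8 has covered 18% of the way to its product bond order. C9-C6 and C2-C8 are about equally far along at the transition state of the substituted carbon at substituted carbon path. Across the pair, the transition state is early in both paths.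

On the product side, the reaction energy in electronic energy between the separate, relaxed molecules of the two sides at ωB97M-V/def2-TZVP//B3LYP-D3(BJ)/def2-SVP in the gas phase on the substituted carbon at unsubstituted carbon path, -96.7 kcal/mol, is lower than that on the substituted carbon at substituted carbon path, -94.6 kcal/mol. Setting the two barriers side by side, the barrier in electronic energy above the separated molecules at ωB97M-V/def2-TZVP//B3LYP-D3(BJ)/def2-SVP in the gas phase of the substituted carbon at substituted carbon path and that of the substituted carbon at unsubstituted carbon path lie 0.8 kcal/mol apart, which counts as about the same. The substituted carbon at substituted carbon path and the substituted carbon at unsubstituted carbon path lie too close to name a winner. A second comparison of the barriers stands beside it: the barrier in electronic energy above the separated molecules at B3LYP-D3(BJ)/def2-SVP in the gas phase on the substituted carbon at unsubstituted carbon path, 6.5 kcal/mol, and that on the substituted carbon at substituted carbon path, 5.8 kcal/mol, are about the same.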